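Let us start with what is drawn on the board. Our reactant is `NC(=O)C(N)C=O`, with labels `N[C:8](=[O:7])[CH:1](N)[CH:4]=O`. C1 is the central carbon: it carries an amino group, one hydrogen, the formyl carbon C4 and the amide carbon C8. C8 in turn bears its own amino group and the carbonyl oxygen O7. C4 is an aldehyde carbon, with its own oxygen and one hydrogen.

Now the product, `N/[C:8]([O:7][CH:4]=O)=[CH:1]\N`. The formyl group has left C1 and sits on O7. So C1-C4 breaks and C4-O7 forms. In the drawings C8-O7 drops to a single bond, and C1-C8 rises to a double bond with an amino group at each end. What was an amide oxygen is now the bridging oxygen of a formate ester.

We trace the reacting atoms round: C4, C1, C8, O7 and back to C4. At the saddle point these make a ring of four atoms, with the formyl carbon passing from carbon to oxygen across the C1-C8 link.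

Two questions are open for us. How high is the barrier for this shift of the formyl group, and where does the product lie against the reactant? And how far does each answer depend on the level that we pick?

We fix our convention before any energy goes on the board: the level is B3LYP-D3(BJ)/def2-SVP in the gas phase and the energies are given in electronic energy, unless something else is named; a barrier is counted from the minimum at the reactant end of the path. The saddle point and the two minima beside it are optimised there, and every other level is a single point on those structures.

For the climb at the geometry's own level we write down a 54.1 kcal/mol barrier in electronic energy above the minimum at the reactant end of the path at B3LYP-D3(BJ)/def2-SVP in the gas phase. For the two ends of the path the calculation gives a 19.6 kcal/mol reaction energy in electronic energy between the minima at the two ends of the path at B3LYP-D3(BJ)/def2-SVP in the gas phase.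

Next we take the level that keeps these names apart from the correction term. We obtain a 53.8 kcal/mol barrier in electronic energy above the minimum at the reactant end of the path at B3LYP/def2-SVP//B3LYP-D3(BJ)/def2-SVP in the gas phase. Beside it stands an 18.7 kcal/mol reaction energy in electronic energy between the minima at the two ends of the path at B3LYP/def2-SVP//B3LYP-D3(BJ)/def2-SVP in the gas phase. As for the shift, set against B3LYP-D3(BJ)/def2-SVP, B3LYP/def2-SVP//B3LYP-D3(BJ)/def2-SVP moves the barrier, counted from the minimum at the reactant end of the path, by 0.3 kcal/mol, which counts as about the same, both in electronic energy in the gas phase.

The third name on our list is the remaining one. Here we find a 55.7 kcal/mol barrier in electronic energy above the minimum at the reactant end of the path at ωB97M-V/def2-TZVP//B3LYP-D3(BJ)/def2-SVP in the gas phase. The reaction energy comes out as a 20.6 kcal/mol reaction energy in electronic energy between the minima at the two ends of the path at ωB97M-V/def2-TZVP//B3LYP-D3(BJ)/def2-SVP in the gas phase. For the barrier's shift, set against B3LYP-D3(BJ)/def2-SVP, ωB97M-V/def2-TZVP//B3LYP-D3(BJ)/def2-SVP raises the barrier, counted from the minimum at the reactant end of the path, by 1.6 kcal/mol, both in electronic energy in the gas phase.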